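`O=C1CC[N+:5](=[CH2:3])[N-:9]1.COB(OC)[C:4]#[CH:1]`

I start with what is drawn. C3 is a bare methylene end, double-bonded to N5, the ring nitrogen with the plus charge. N9 carries the minus charge and sits between N5 and the ring carbonyl. On the other molecule, C4 bears the boron with its two methoxy groups, and C1 is the terminal alkyne carbon with its hydrogen. Here is the step as drawn: `O=C1CC[N+:5](=[CH2:3])[N-:9]1.COB(OC)[C:4]#[CH:1]>>COB(OC)[C:4]1=[CH:1][CH2:3][N:5]2CCC(=O)[N:9]21`.

The step drawn here, read from left to right, is a 1,3-dipolar cycloaddition of an azomethine imine to an alkyne.

I list the changes. C3-C1 and N9-C4 are the new bonds. C3-N5 drops to a single bond. C1-C4 drops to a double bond. The product holds two five-membered rings that share the nitrogen-nitrogen bond.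

Before any number, I recall a blind forecast made from these structures. The forecaster reasoned that the vacant orbital on boron would lower the alkyne's unoccupied orbital. The forecaster mistook the dipole's carbon end for the nucleophilic one, which in an azomethine imine is the end nitrogen, here N9. The forecaster judged the dipole reactive and the alkyne unencumbered. It expected a barrier somewhat below that of an unactivated alkyne. The forecaster reasoned that swapping a triple bond and a carbon-nitrogen double bond for two new sigma bonds and a double bond should be downhill. It expected some loss from giving up the dipole's delocalization. It expected some gain from conjugating the new alkene with boron.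

Now I need a convention. The level is ωB97M-V/def2-TZVP//B3LYP-D3(BJ)/def2-SVP in the gas phase, the energies are given in electronic energy and a barrier is counted from the separated molecules, unless something else is named.

The calculation finds a barrier that comes to 4.4 kcal/mol in electronic energy above the separated molecules at ωB97M-V/def2-TZVP//B3LYP-D3(BJ)/def2-SVP in the gas phase. I fix that as my anchor. On the height of this climb, the blind forecast of 14.0 kcal/mol for the barrier in electronic energy above the separated molecules at ωB97M-V/def2-TZVP//B3LYP-D3(BJ)/def2-SVP in the gas phase came out 9.6 kcal/mol too high.

Now I walk through the kinds of energy, one at a time. Zero-point energy is my next stop, and I note a barrier that comes to 5.6 kcal/mol in electronic energy with zero-point energy above the separated molecules at ωB97M-V/def2-TZVP//B3LYP-D3(BJ)/def2-SVP in the gas phase. Enthalpy brings a barrier that comes to 5.1 kcal/mol in enthalpy above the separated molecules at ωB97M-V/def2-TZVP//B3LYP-D3(BJ)/def2-SVP in the gas phase. Free energy is where I pause, at a barrier that comes to 19.4 kcal/mol in free energy (harmonic, 1 atm) above the separated molecules at ωB97M-V/def2-TZVP//B3LYP-D3(BJ)/def2-SVP in the gas phase. I write the shift down as well. At B3LYP-D3(BJ)/def2-SVP in the gas phase, free energy (harmonic, 1 atm) in place of electronic energy raises the barrier, counted from the separated molecules, by 15.0 kcal/mol. The low modes come next, with a barrier that comes to 19.7 kcal/mol in free energy (low modes after Grimme, 1 atm) above the separated molecules at ωB97M-V/def2-TZVP//B3LYP-D3(BJ)/def2-SVP in the gas phase.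

One definition before I go on. The standard state of a dissolved species is the reference concentration at which its free energy is counted. On that molar footing I set down a barrier that comes to 17.5 kcal/mol in free energy (harmonic, 1 M) above the separated molecules at ωB97M-V/def2-TZVP//B3LYP-D3(BJ)/def2-SVP in the gas phase. The low modes on that footing give a barrier that comes to 17.8 kcal/mol in free energy (low modes after Grimme, 1 M) above the separated molecules at ωB97M-V/def2-TZVP//B3LYP-D3(BJ)/def2-SVP in the gas phase.

Now I move the zero of the count. The two partners also form a complex, and I start from there. In free energy I find a barrier that comes to 16.6 kcal/mol in free energy (harmonic, 1 atm) above the complex of the two partners at ωB97M-V/def2-TZVP//B3LYP-D3(BJ)/def2-SVP in the gas phase. The bare electronic count has a barrier that comes to 15.0 kcal/mol in electronic energy above the complex of the two partners at ωB97M-V/def2-TZVP//B3LYP-D3(BJ)/def2-SVP in the gas phase.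

I set the two zeros side by side. Counted from the complex of the two partners the barrier in electronic energy at B3LYP-D3(BJ)/def2-SVP in the gas phase is 13.4 kcal/mol higher than counted from the separated molecules. One caution: in a basis of this size each partner borrows the other's basis functions once the two are close, which lowers the complex and the transition state by a few kcal/mol against the separated molecules (basis-set superposition).

Last, I ask where the step leads. The path closes with a -45.1 kcal/mol reaction energy in electronic energy between the minima at the two ends of the path at ωB97M-V/def2-TZVP//B3LYP-D3(BJ)/def2-SVP in the gas phase. The same ends also show a -45.2 kcal/mol reaction energy in electronic energy between the minima at the two ends of the path at B3LYP-D3(BJ)/def2-SVP in the gas phase. The separated sides show a -55.7 kcal/mol reaction energy in electronic energy between the separate, relaxed molecules of the two sides at ωB97M-V/def2-TZVP//B3LYP-D3(BJ)/def2-SVP in the gas phase. The blind forecast of -46.0 kcal/mol for the reaction energy in electronic energy between the separate, relaxed molecules of the two sides at ωB97M-V/def2-TZVP//B3LYP-D3(BJ)/def2-SVP in the gas phase came out 9.7 kcal/mol too high.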